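Read the drawn chain of `N[CH2:2][CH2:8][CH2:3][CH:6]=O` from one end to the other. An amino group sits on C2, an aldehyde group sits at C6, and two methylene carbons, C8 and C3, lie between them. C8 is bonded to C2, and C3 is bonded to C6. The two carbons that carry the functional groups stand at opposite ends of a four-carbon chain, and two routes from this one chain are on the table here.

Path 2 is `N[CH2:2]CC[CH:6]=[O:4]>>N[CH:2]1CC[CH:6]1[OH:4]`. Here C2-C6 forms and O4-H2 forms, C2-H2 breaks, and C6-O4 drops to a single bond. A hydrogen from the amino-bearing carbon ends up on the aldehyde oxygen. The chain closes to `NC1CCC1O`, a ring of four carbons with the amino group on one ring carbon and a hydroxyl group on its neighbour.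

Path 1 is `N[CH2:2][CH2:8][CH2:3][CH:6]=O>>N[CH2:2][CH:6]=O.[CH2:3]=[CH2:8]`. Here C2-C6 forms as well, C2-C8 breaks, C3-C6 breaks, and C3-C8 rises to a double bond. The chain comes apart into two molecules, `NCC=O` and `C=C`. The aldehyde group stays in one piece on this route, and the amino-bearing carbon ends up right next to it.

The two routes share one bond change, C2-C6, and differ in all the others. Three questions stay open. How far has each bond come at each transition state? How high is each barrier? And which of the two paths has the lower barrier?

Each transition state holds a ring of four reacting atoms: C2, H2, O4 and C6 on path 2, and C2, C8, C3 and C6 on path 1. Bond orders are Wiberg bond orders in the IAO basis, at B3LYP-D3(BJ)/def2-SVP.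

On path 2 the thing to watch is the hydrogen H2, passing from C2 to O4. C2-H2 has made 80% of its change in bond order at the transition state of path 2, and O4-H2 has made 32% of its change in bond order. The new carbon-carbon bond is the third one to check: C2-C6 has made 44% of its change in bond order. The three forming and breaking bonds have made 52% of their change in bond order on average.

On path 1 only carbon skeleton bonds are in play. C2-C6 has made 55% of its change in bond order at the transition state of path 1, and C2-C8 has made 74% of its change in bond order. The remaining breaking bond sits at the aldehyde carbon: C3-C6 has made 32% of its change in bond order. The three forming and breaking bonds have made 54% of their change in bond order on average.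

Now the heights of the two passes. The level is ωB97M-V/def2-TZVP//B3LYP-D3(BJ)/def2-SVP in the gas phase and the energies are given in electronic energy, unless something else is named; a barrier is counted from the minimum at the reactant end of the path. Side by side, from path 1 to path 2 the barrier in electronic energy above the minimum at the reactant end of the path at ωB97M-V/def2-TZVP//B3LYP-D3(BJ)/def2-SVP in the gas phase goes down by 6.2 kcal/mol, from 93.5 kcal/mol to 87.3 kcal/mol. On that gap, path 2 is favoured over path 1, of the paths computed.

And the far ends of the two routes, the ring on one side and the two fragments on the other? The reaction energy in electronic energy between the minima at the two ends of the path at ωB97M-V/def2-TZVP//B3LYP-D3(BJ)/def2-SVP in the gas phase on path 1, 23.8 kcal/mol, is higher than that on path 2, 11.8 kcal/mol.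

Back to the transition states, one question at a time. Where do they stand along their paths? The transition state is central in both paths. Where does C2-H2 stand beside the other bonds on path 2? At the transition state of path 2, C2-C6 is less advanced than C2-H2, and at the transition state of path 2, C2-H2 is further along than O4-H2. Where does C3-C6 stand beside the other bonds on path 1? At the transition state of path 1, C2-C6 is further along than C3-C6, and at the transition state of path 1, C2-C8 is further along than C3-C6. How evenly do the bonds move on each route? The synchronicity at the transition state of path 1, 0.80, is larger than that at the transition state of path 2, 0.73.

That leaves the one bond the routes have in common. The share of its change in bond order that C2-C6 has made at the transition state of path 1, 55%, is larger than that at the transition state of path 2, 44%. Does the share of its change that C2-C6 has made at the transition state go along with the barrier here?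

In this pair the lower barrier in electronic energy above the minimum at the reactant end of the path at ωB97M-V/def2-TZVP//B3LYP-D3(BJ)/def2-SVP in the gas phase goes with the smaller share of its change in bond order that C2-C6 has made at the transition state.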